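`CC(C)/[CH:9]=[S+:1]/[O-:2].C[C:3](C=O)=[CH2:5]`

Let me take this one atom at a time. C9 carries an isopropyl group and one hydrogen, and it is double-bonded to S1. S1 carries the formal positive charge and holds O2, which carries the formal negative charge. That is one molecule. In the other, C3 carries a methyl group and an aldehyde group, and it is double-bonded to C5, a methylene end with nothing on it but two hydrogens. Here is the whole change as drawn: `CC(C)/[CH:9]=[S+:1]/[O-:2].C[C:3](C=O)=[CH2:5]>>CC(C)[C@H:9]1[S:1][O:2][CH2:5][C@@:3]1(C)C=O`. As drawn, from left to right, this step is a 1,3-dipolar cycloaddition of a sulfine (a thiocarbonyl oxide) to an alkene.

Now I read the bonds. C9 ends up joined to C3, and O2 ends up joined to C5. So two bonds form: C9-C3 and O2-C5. C9-S1 drops to a single bond. C3-C5 drops to a single bond. S1-O2 is drawn as a single bond on both sides. The drawn product holds a ring of five atoms: C9, S1, O2, C5 and C3. Both formal charges are gone from it. C3 now has four carbon neighbours, and C9 and C3 are both drawn as stereocentres.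

Three things are open. Where on the path does the transition state lie, and how high is it? Do the two new bonds change together or one after the other? Does the path run through one stage or more? I take them in turn, walking from the reactant end to the product end.

I fix my terms now. Unless something else is named, an energy here is an electronic energy at B3LYP-D3(BJ)/def2-SVP in the gas phase, and a barrier is counted from the complex of the two partners. By bond order is meant the Wiberg bond order in the IAO basis, by charge the IAO charge.

I start on the climb, with the pairs of atoms that have to meet: C9 with C3, O2 with C5. How far apart do they stand partway up? 26% into the stretch of the path in which the bonds change, the electronic energy at B3LYP-D3(BJ)/def2-SVP in the gas phase stands at 9.8 kcal/mol above the complex of the two partners; C9-C3 is 2.62 Å long (bond order 0.11), O2-C5 is 2.15 Å long (0.23).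

Next I look for the top of the climb. Where is it? The transition state lies at 46% of the stretch of the path in which the bonds change. Judged by how far the bond changes have come, the transition state is early. How high is it? The climb comes out as a barrier in electronic energy above the complex of the two partners at B3LYP-D3(BJ)/def2-SVP in the gas phase that comes to 13.4 kcal/mol. Right beside it stands a barrier in electronic energy above the complex of the two partners at ωB97M-V/def2-TZVP//B3LYP-D3(BJ)/def2-SVP in the gas phase that comes to 22.0 kcal/mol.

Now the second question, the two new bonds. Which has come further at the transition state? At the transition state, C9-C3 is less advanced than O2-C5. I want the whole stretch too, so I ask where each bond passes the midpoint of its change. O2-C5 reaches half of its change at 46% of the stretch of the path in which the bonds change. C9-C3 reaches half of its change at 64% of that stretch.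

The third question: one stage or more? The path runs in one stage. In the calculation the transition state is endo, with the aldehyde's carbonyl group s-trans to the C3-C5 double bond, and its reacting atoms form a ring of five atoms.

I go on past the top and look at the same two bonds once more, where the stretch runs out. 99% into the stretch of the path in which the bonds change, the electronic energy at B3LYP-D3(BJ)/def2-SVP in the gas phase stands at 16.3 kcal/mol below the complex of the two partners; C9-C3 is 1.76 Å long (bond order 0.86), O2-C5 is 1.43 Å long (0.96). The point at 99% of that stretch is not the path's end: its energy stands 8.7 kcal/mol above the minimum at the product end of the path. The step carries a reaction energy of -25.0 kcal/mol in electronic energy between the minima at the two ends of the path at B3LYP-D3(BJ)/def2-SVP in the gas phase. A basis as small as def2-SVP describes oxidised sulfur poorly. With the geometries unchanged, a better level, ωB97M-V/def2-TZVP, gives this step a reaction energy of -21.3 kcal/mol.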